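Let us start with what the board shows: `Cl[C:8]([CH:3]=[CH2:2])=[CH2:6].CSC1=CC(=O)[CH:1]=[CH:9]C1=O>>CSC1=CC(=O)[C@H:1]2[CH2:6][C:8](Cl)=[CH:3][CH2:2][C@H:9]2C1=O`. The chlorine sits on C8, an inner carbon of the diene, beside the methylene end C6, and the other methylene end, C2, is bonded to C3. In the ring partner, C1 and C9 each carry one hydrogen and each is bonded to a ring carbonyl carbon. The methylthio group stands on the ring carbon one atom beyond the carbonyl next to C9.

As drawn, from left to right, this step is a Diels-Alder reaction.

C2-C9 and C6-C1 form, C9-C1, C2-C3 and C6-C8 drop to single bonds, and C3-C8 rises to a double bond. We follow the exo path, where the reacting atoms form a ring of six atoms.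

The forecaster reasoned that the two ketone groups flanking C1 and C9 would make this double bond a good acceptor. It reasoned that the chlorine on C8 would do little to the barrier. The forecaster judged that trading two pi bonds for two sigma bonds would release a lot of energy. It thought that C1 and C9 should give up some conjugation, but the forecaster expected the product to stay well below the reactants.

Now we fix the convention: unless the sentence names something else, read every energy as electronic energy at ωB97M-V/def2-TZVP on geometries from B3LYP-D3(BJ)/def2-SVP in the gas phase and every barrier as measured from the separated molecules.

How high is the climb? The calculation gives a 16.0 kcal/mol barrier at ωB97M-V/def2-TZVP//B3LYP-D3(BJ)/def2-SVP in the gas phase, in electronic energy, above the separated molecules. The blind forecast of 16.0 kcal/mol for the barrier in electronic energy above the separated molecules at ωB97M-V/def2-TZVP//B3LYP-D3(BJ)/def2-SVP in the gas phase proved exactly right, which counts as a hit.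

Now we walk through the kinds of energy for this one saddle point. With zero-point energy we write a 17.5 kcal/mol barrier at ωB97M-V/def2-TZVP//B3LYP-D3(BJ)/def2-SVP in the gas phase, in electronic energy with zero-point energy, above the separated molecules. Enthalpy gives a 16.9 kcal/mol barrier at ωB97M-V/def2-TZVP//B3LYP-D3(BJ)/def2-SVP in the gas phase, in enthalpy, above the separated molecules. Free energy brings us to a 30.8 kcal/mol barrier at ωB97M-V/def2-TZVP//B3LYP-D3(BJ)/def2-SVP in the gas phase, in free energy (harmonic, 1 atm), above the separated molecules.

The treatment of low modes after Grimme gives each vibration an entropy between that of a harmonic oscillator and that of a free rotor, closer to the rotor the softer the vibration, while zero-point energy and enthalpy stay harmonic. That treatment gives a 31.6 kcal/mol barrier at ωB97M-V/def2-TZVP//B3LYP-D3(BJ)/def2-SVP in the gas phase, in free energy (low modes after Grimme, 1 atm), above the separated molecules. A change of standard state takes us to a 28.9 kcal/mol barrier at ωB97M-V/def2-TZVP//B3LYP-D3(BJ)/def2-SVP in the gas phase, in free energy (harmonic, 1 M), above the separated molecules. The low-mode treatment in that standard state gives a 29.7 kcal/mol barrier at ωB97M-V/def2-TZVP//B3LYP-D3(BJ)/def2-SVP in the gas phase, in free energy (low modes after Grimme, 1 M), above the separated molecules.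

Now the starting point of the count. The two partners also form a complex at the reactant end of the path. Counted from there, we find a 19.8 kcal/mol barrier at ωB97M-V/def2-TZVP//B3LYP-D3(BJ)/def2-SVP in the gas phase, in electronic energy, above the complex of the two partners. In free energy, that zero has a 23.3 kcal/mol barrier at ωB97M-V/def2-TZVP//B3LYP-D3(BJ)/def2-SVP in the gas phase, in free energy (harmonic, 1 atm), above the complex of the two partners. With low modes after Grimme, it has a 22.2 kcal/mol barrier at ωB97M-V/def2-TZVP//B3LYP-D3(BJ)/def2-SVP in the gas phase, in free energy (low modes after Grimme, 1 atm), above the complex of the two partners.

How far apart do the two zeros lie? Counted from the complex of the two partners the barrier in electronic energy at B3LYP-D3(BJ)/def2-SVP in the gas phase is 6.0 kcal/mol higher than counted from the separated molecules. The depth of the complex is no sharp number here: in a double-zeta basis close partners borrow each other's basis functions, and that lowers both the complex and the transition state by a few kcal/mol against the separated molecules.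

Where does the step lead? We note a reaction energy of -42.0 kcal/mol at ωB97M-V/def2-TZVP//B3LYP-D3(BJ)/def2-SVP in the gas phase, in electronic energy, between the minima at the two ends of the path. We also write down a reaction energy of -38.5 kcal/mol at B3LYP-D3(BJ)/def2-SVP in the gas phase, in electronic energy, between the minima at the two ends of the path. The step closes with a reaction energy of -45.9 kcal/mol at ωB97M-V/def2-TZVP//B3LYP-D3(BJ)/def2-SVP in the gas phase, in electronic energy, between the separate, relaxed molecules of the two sides. The blind forecast of -30.0 kcal/mol for the reaction energy in electronic energy between the separate, relaxed molecules of the two sides at ωB97M-V/def2-TZVP//B3LYP-D3(BJ)/def2-SVP in the gas phase proved 15.9 kcal/mol too high.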